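I start with the groups on the reacting atoms. Here is the reaction as drawn: `CC/[CH:1]=[N+:8](/C)[O-:4].C/[CH:7]=[CH:3]/OC(F)(F)F>>CC[C@H:1]1[N:8](C)[O:4][C@H:3](OC(F)(F)F)[C@H:7]1C`. On the left, C1 carries an ethyl group and one hydrogen. N8 carries a methyl group and the formal positive charge. O4 carries the formal negative charge. In the other molecule, C7 carries a methyl group and C3 carries the trifluoromethoxy group. On the right, the product is a ring of five atoms. Two bonds form: C1-C7 and O4-C3. C7-C3 drops to a single bond, and so does C1-N8.

As drawn, from left to right, this step is a 1,3-dipolar cycloaddition of a nitrone to an alkene.

The reacting atoms make a ring of five atoms at the transition state, and the shape is exo. Endo and exo go by the alkene's methyl group here, and not by its ether group.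

The forecaster reasoned that the three fluorines would pull on the oxygen lone pairs. It expected a much poorer donor than a plain alkoxy group, and it judged the alkene only mildly activated. The forecaster thought that a substituent on each alkene carbon and the ethyl group on C1 would push the barrier above that of a terminal alkene. The forecaster argued that two pi bonds traded for two sigma bonds would make the step run downhill. It expected the extra substituents to make the reaction somewhat less exothermic than for a terminal alkene.

Now I need a height. Energies are given in electronic energy at ωB97M-V/def2-TZVP//B3LYP-D3(BJ)/def2-SVP in the gas phase and a barrier is counted from the separated molecules, unless something else is named. The calculation gives a 17.4 kcal/mol barrier at ωB97M-V/def2-TZVP//B3LYP-D3(BJ)/def2-SVP in the gas phase, in electronic energy, above the separated molecules. On that height, the blind forecast of 17.0 kcal/mol for the barrier in electronic energy above the separated molecules at ωB97M-V/def2-TZVP//B3LYP-D3(BJ)/def2-SVP in the gas phase lies 0.4 kcal/mol under the calculated value and counts as a hit.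

I move away from the bare electronic energy one kind at a time. Zero-point energy comes next, and I write down a 19.0 kcal/mol barrier at ωB97M-V/def2-TZVP//B3LYP-D3(BJ)/def2-SVP in the gas phase, in electronic energy with zero-point energy, above the separated molecules. Enthalpy brings an 18.2 kcal/mol barrier at ωB97M-V/def2-TZVP//B3LYP-D3(BJ)/def2-SVP in the gas phase, in enthalpy, above the separated molecules. The harmonic free energy brings a 33.0 kcal/mol barrier at ωB97M-V/def2-TZVP//B3LYP-D3(BJ)/def2-SVP in the gas phase, in free energy (harmonic, 1 atm), above the separated molecules. Low modes after Grimme bring a 33.5 kcal/mol barrier at ωB97M-V/def2-TZVP//B3LYP-D3(BJ)/def2-SVP in the gas phase, in free energy (low modes after Grimme, 1 atm), above the separated molecules.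

One more choice remains. The standard state of a free energy for dissolved species is the fixed concentration to which every species is referred. On the molar footing I note a 31.2 kcal/mol barrier at ωB97M-V/def2-TZVP//B3LYP-D3(BJ)/def2-SVP in the gas phase, in free energy (harmonic, 1 M), above the separated molecules. The Grimme treatment on that footing brings a 31.6 kcal/mol barrier at ωB97M-V/def2-TZVP//B3LYP-D3(BJ)/def2-SVP in the gas phase, in free energy (low modes after Grimme, 1 M), above the separated molecules.

Now I change the level and keep the structures. In the calculation, keeping the structures of the saddle point and of the minima on both sides as B3LYP-D3(BJ)/def2-SVP gave them, the barrier in electronic energy above the separated molecules in the gas phase is 10.8 kcal/mol at B3LYP-D3(BJ)/def2-SVP, 18.2 kcal/mol at M06-2X/def2-TZVP, 13.2 kcal/mol at ωB97X-D/def2-SVP and 17.4 kcal/mol at ωB97M-V/def2-TZVP. Measured against the geometry's own level, in electronic energy in the gas phase, the change from B3LYP-D3(BJ)/def2-SVP to M06-2X/def2-TZVP//B3LYP-D3(BJ)/def2-SVP raises the barrier, counted from the separated molecules, by 7.4 kcal/mol. For the third level, in electronic energy in the gas phase, the change from B3LYP-D3(BJ)/def2-SVP to ωB97X-D/def2-SVP//B3LYP-D3(BJ)/def2-SVP raises the barrier, counted from the separated molecules, by 2.4 kcal/mol.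

The continuum media come last. The barrier, counted from the separated molecules, rises by 1.8 kcal/mol on the way from the gas phase into a conductor-like polarizable continuum model of toluene, at B3LYP-D3(BJ)/def2-SVP, in electronic energy, and the barrier, counted from the separated molecules, rises by 2.0 kcal/mol on the way from the gas phase into the SMD (solvation model based on density) continuum model of toluene, at B3LYP-D3(BJ)/def2-SVP, in electronic energy. The barrier, counted from the separated molecules, rises by 3.4 kcal/mol on the way from the gas phase into a conductor-like polarizable continuum model of acetonitrile, at B3LYP-D3(BJ)/def2-SVP, in electronic energy, and the barrier, counted from the separated molecules, rises by 2.8 kcal/mol on the way from the gas phase into the SMD (solvation model based on density) continuum model of acetonitrile, at B3LYP-D3(BJ)/def2-SVP, in electronic energy.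

That leaves the place where the step leads. The step shows a reaction energy of -26.4 kcal/mol at B3LYP-D3(BJ)/def2-SVP in the gas phase, in electronic energy, between the minima at the two ends of the path. It also shows a reaction energy of -32.6 kcal/mol at ωB97M-V/def2-TZVP//B3LYP-D3(BJ)/def2-SVP in the gas phase, in electronic energy, between the minima at the two ends of the path. I note a reaction energy of -39.2 kcal/mol at ωB97M-V/def2-TZVP//B3LYP-D3(BJ)/def2-SVP in the gas phase, in electronic energy, between the separate, relaxed molecules of the two sides. The blind forecast of -24.0 kcal/mol for the reaction energy in electronic energy between the separate, relaxed molecules of the two sides at ωB97M-V/def2-TZVP//B3LYP-D3(BJ)/def2-SVP in the gas phase lies 15.2 kcal/mol over the calculated value.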